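`Br[C:2]#[N+:4][O-:3].C[C:9]1=[CH:5]CCCC1=O>>C[C@@:9]12C(=O)CCC[C@@H:5]1[O:3][N:4]=[C:2]2Br`

`N#C[C:2]#[N+:4][O-:3].C[C:9]1=[CH:5]CCCC1=O>>C[C@:9]12C(=O)CCC[C@H:5]1[O:3][N:4]=[C:2]2C#N`

Each of the two reactions drawn here, read from left to right, is a 1,3-dipolar cycloaddition of a nitrile oxide to an alkene.

In the bromo member and the cyano member alike, the alkene partner is the same molecule: a six-membered ring ketone whose double bond joins C9 and C5. C9 carries a methyl group and is bonded to the carbonyl carbon, while C5 carries one hydrogen. Each nitrile oxide is a chain of three atoms, C2, N4 and O3, with C2 and N4 joined by a triple bond, a positive formal charge on N4 and a negative formal charge on O3. Two bonds form in both reactions, C2-C9 and O3-C5, and no bond breaks as drawn. C9-C5 drops to a single bond, and C2-N4 is drawn as a double bond in the products. The one group that is changed stands on C2: a bromine atom in the bromo member, a cyano group in the cyano member. C2 is one end of the new bond C2-C9, so the changed group sits directly on a reacting atom. Each product holds a new five-membered ring of C9, C5, O3, N4 and C2, fused to the six-membered ring along C9-C5. The ketone remains in both products, and C9 keeps its methyl group.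

Electronic energy and the gas phase hold for every barrier here; one set of geometries, from B3LYP-D3(BJ)/def2-SVP, serves both levels; a gap is called only where it is larger than 1.0 kcal/mol; the zero of both barriers is the separated molecules.

At B3LYP/def2-SVP the calculation gives 13.9 kcal/mol for the bromo member and 18.7 kcal/mol for the cyano member; between the two lies a gap of 4.8 kcal/mol, the bromo member being the lower.

The barriers at B3LYP-D3(BJ)/def2-SVP are 3.9 kcal/mol for the bromo member and 9.4 kcal/mol for the cyano member; the gap is 5.5 kcal/mol, and the lower barrier is the bromo member's.

Going from B3LYP/def2-SVP to B3LYP-D3(BJ)/def2-SVP, the barrier of the bromo member moves by -10.0 kcal/mol, that of the cyano member by -9.3 kcal/mol; the gap between the two, counted as the cyano member's barrier less the bromo member's, changes from +4.8 kcal/mol to +5.5 kcal/mol, by 0.7 kcal/mol.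

Taking the counted pairs of the class together, 781 pairs of 884 reactions, the same change of level moves a barrier by 7.6 kcal/mol in the median and a pair's gap by 0.5 kcal/mol, sizes without sign; eight of ten gaps move by 1.2 kcal/mol or less; 420 of the pairs have a gap that is called at B3LYP/def2-SVP: at B3LYP-D3(BJ)/def2-SVP the order is kept in 353 of these, turned round in 8 and too close to call in 59; the count holds this pair too.

As for a further pair of this class, the gap at B3LYP-D3(BJ)/def2-SVP is estimated as the gap at B3LYP/def2-SVP, plus or minus 1.2 kcal/mol in eight cases of ten; a single barrier is another matter: its median move, 7.6 kcal/mol, is at least twice the gap's, 0.5 kcal/mol; what is counted is how the change of level carries through a pair, not the error of either level.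

Worked on this pair: a move of 0.7 kcal/mol, within the 1.2 kcal/mol that eight of ten keep; the order of the two holds, with the bromo member the lower at B3LYP/def2-SVP as at B3LYP-D3(BJ)/def2-SVP.

How often such an estimate holds was counted on some computed cases of the class; for further cases it may hold less often.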